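How high is the barrier of this step, when one saddle point can be quoted as several different numbers?

Look first at the drawing: `C/[N+:5]([O-:9])=[CH:1]/c1ccc(F)cc1.C[C:3]#[C:8]CC#N>>C[N:5]1[O:9][C:3](C)=[C:8](CC#N)[C@H:1]1c1ccc(F)cc1`. C1 carries one hydrogen and an aryl ring with a fluorine on it, and it is double-bonded to N5. N5 bears a methyl group and O9, with a formal positive charge on N5 and a formal negative charge on O9. On the alkyne, C3 carries a methyl group and C8 a cyanomethyl group, whose cyano group stands one carbon away from C8. C1-C8 forms and O9-C3 forms. The product holds a ring of five atoms.

As drawn, from left to right, this step is a 1,3-dipolar cycloaddition of a nitrone to an alkyne.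

Let us start with what one could reason from these structures alone. The forecaster reasoned that the cyano group stood too far away to do more than pull mildly on the alkyne. It reasoned that the aryl ring on C1 would have to be partly decoupled from the dipole. The forecaster expected a further price in distortion at the forming bonds because the alkyne is internal and C1 carries the aryl ring. The forecaster concluded that all of this would push the barrier up. The forecaster reasoned that new sigma bonds in exchange for lost pi bonds should release energy. It thought that the ring double bond left behind and the new ring should moderate that gain.

Now we need a convention for the energies. Here the level is ωB97M-V/def2-TZVP//B3LYP-D3(BJ)/def2-SVP in the gas phase, energies are told in electronic energy and a barrier is measured from the separated molecules, save where something else is named. The step then has a 12.7 kcal/mol barrier above the separated molecules, in electronic energy at ωB97M-V/def2-TZVP//B3LYP-D3(BJ)/def2-SVP in the gas phase. The blind forecast of 25.0 kcal/mol for the barrier in electronic energy above the separated molecules at ωB97M-V/def2-TZVP//B3LYP-D3(BJ)/def2-SVP in the gas phase lies 12.3 kcal/mol over the calculated value.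

And if the count begins at the complex of the partners? That starting point gives a 22.9 kcal/mol barrier above the complex of the two partners, in electronic energy at ωB97M-V/def2-TZVP//B3LYP-D3(BJ)/def2-SVP in the gas phase.

The distance between the two zeros comes next, at the level of the geometry. Counted from the complex of the two partners the barrier in electronic energy at B3LYP-D3(BJ)/def2-SVP in the gas phase is 12.7 kcal/mol higher than counted from the separated molecules. The depth of the complex is no sharp number here: in a double-zeta basis close partners borrow each other's basis functions, and that lowers both the complex and the transition state by a few kcal/mol against the separated molecules.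

Now keep the structures and change the method. Level after level on the same structures (the saddle point and the minima on both sides, from B3LYP-D3(BJ)/def2-SVP), the barrier in electronic energy above the separated molecules in the gas phase reads 8.4 kcal/mol at B3LYP-D3(BJ)/def2-SVP, 7.6 kcal/mol at B3LYP-D3(BJ)/6-31G(d), 13.7 kcal/mol at B3LYP-D3(BJ)/def2-TZVP, 15.9 kcal/mol at ωB97X-D/def2-TZVP and 12.7 kcal/mol at ωB97M-V/def2-TZVP.

Take the shifts one at a time. From B3LYP-D3(BJ)/def2-SVP to B3LYP-D3(BJ)/6-31G(d)//B3LYP-D3(BJ)/def2-SVP the barrier, counted from the separated molecules, moves by 0.8 kcal/mol: the two values count as about the same; both barriers are in electronic energy in the gas phase. Next, from B3LYP-D3(BJ)/def2-SVP to B3LYP-D3(BJ)/def2-TZVP//B3LYP-D3(BJ)/def2-SVP the barrier, counted from the separated molecules, rises by 5.3 kcal/mol; both barriers are in electronic energy in the gas phase. The third comparison brings in another functional: from B3LYP-D3(BJ)/def2-SVP to ωB97X-D/def2-TZVP//B3LYP-D3(BJ)/def2-SVP the barrier, counted from the separated molecules, rises by 7.5 kcal/mol; both barriers are in electronic energy in the gas phase.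

Last comes the medium, with two continuum models for each of two solvents. At B3LYP-D3(BJ)/def2-SVP, in electronic energy, a conductor-like polarizable continuum model of acetonitrile in place of the gas phase raises the barrier, counted from the separated molecules, by 5.5 kcal/mol. At B3LYP-D3(BJ)/def2-SVP, in electronic energy, the SMD (solvation model based on density) continuum model of acetonitrile in place of the gas phase raises the barrier, counted from the separated molecules, by 5.9 kcal/mol.

The second solvent comes next. At B3LYP-D3(BJ)/def2-SVP, in electronic energy, a conductor-like polarizable continuum model of toluene in place of the gas phase raises the barrier, counted from the separated molecules, by 2.9 kcal/mol. At B3LYP-D3(BJ)/def2-SVP, in electronic energy, the SMD (solvation model based on density) continuum model of toluene in place of the gas phase raises the barrier, counted from the separated molecules, by 3.9 kcal/mol.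

So much for the barrier; now look at where the step leads. The path has a reaction energy of -35.0 kcal/mol between the minima at the two ends of the path, in electronic energy at B3LYP-D3(BJ)/def2-SVP in the gas phase. The same path has a reaction energy of -40.4 kcal/mol between the minima at the two ends of the path, in electronic energy at ωB97M-V/def2-TZVP//B3LYP-D3(BJ)/def2-SVP in the gas phase. The two sides have a reaction energy of -50.6 kcal/mol between the separate, relaxed molecules of the two sides, in electronic energy at ωB97M-V/def2-TZVP//B3LYP-D3(BJ)/def2-SVP in the gas phase. The blind forecast of -31.0 kcal/mol for the reaction energy in electronic energy between the separate, relaxed molecules of the two sides at ωB97M-V/def2-TZVP//B3LYP-D3(BJ)/def2-SVP in the gas phase lies 19.6 kcal/mol over the calculated value.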